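On seeing these two structures, the forecaster would look at the reacting ends of each molecule. Here is what was drawn: `C/[N+:3]([CH2-:9])=[CH:7]/[C:8](C)=O.C[C:4](C(F)(F)F)=[CH2:5]>>C[N:3]1[CH2:9][C@@:4](C)(C(F)(F)F)[CH2:5][C@@H:7]1[C:8](C)=O`.

As drawn, from left to right, this step is a 1,3-dipolar cycloaddition of an azomethine ylide to an alkene.

Partner A is `[CH2-:9]/[N+:3](C)=[CH:7]\[C:8](C)=O`, which bears N3, C7, C8 and C9, and partner B is `[CH2:5]=[C:4](C)C(F)(F)F`, which bears C4 and C5.

I read the atoms before anything else. N3 carries a methyl group and the methylene end C9. N3 is double-bonded to C7. C7 carries the acetyl group through C8. C4 carries a methyl group and a trifluoromethyl group. C4 is double-bonded to the terminal carbon C5. Two bonds form, C7-C5 and C9-C4. C5-C4 drops to a single bond, and so does N3-C7. The product as drawn has a five-membered ring.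

Now I follow the reasoning step by step. The forecaster reasoned that C9 was the electron-rich end of the ylide. It thought that the acetyl group tamed C7. The forecaster argued that the trifluoromethyl group made the alkene electron-poor. It reasoned that this withdrawal made C5 the natural electrophilic site. The forecaster judged C5 the more accessible alkene carbon. It reasoned that C4 would become quaternary and would have a weaker electronic drive. The forecaster expected a short C7-C5 contact and a considerably longer C9-C4 contact. For the energy, the forecaster thought that the electronic part of the barrier should be modest. It argued that the substituted alkene and the cost of uniting two molecules should push the free-energy barrier up. The forecaster concluded that the transition state would be central, with one bond advanced and the other still long.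

I commit to an order now: geometry, then bond orders, then orbitals, then energy.

I open the calculation with the shape of the path. The path runs in one stage. The saddle point has a single imaginary frequency of 325i cm-1. I start with the new bond at C5. The optimised structure has a C7-C5 distance of 2.40 Å at the transition state. The forecast of 2.15 Å for C7-C5 is 0.25 Å shorter than the calculated value. Now the new bond at C4. The same structure has a C9-C4 distance of 2.30 Å. The forecast of 2.50 Å for C9-C4 is 0.20 Å longer than the calculated value. I set the two side by side. C9-C4 at the transition state, 2.30 Å, is shorter than C7-C5, 2.40 Å. I want a yardstick for those distances. The path ends with a C7-C5 distance of 1.56 Å at the product end of the path and a C9-C4 distance of 1.57 Å. Next I watch the motion itself. C7-C5 makes up 40% of the stretching of the two forming bonds in the imaginary mode, and C9-C4 makes up 60% of the stretching of the two forming bonds in the imaginary mode.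

Distances are one measure, and I need a second. By bond order is meant the Wiberg bond order in the IAO basis, by charge the IAO charge, at B3LYP-D3(BJ)/def2-SVP. Now I ask how far the new bonds have come. The saddle point has a C7-C5 bond order of 0.28 at the transition state and a C9-C4 bond order of 0.31. I look at the neighbouring bonds as well. Here the calculation has a C5-C4 bond order of 1.53, a C7-C8 bond order of 1.14 and a C9-N3 bond order of 1.37. Then I turn the forming bonds into progress. C7-C5 has made 28% of its change in bond order, and C9-C4 has made 32% of its change in bond order. On average the two forming bonds stand at 30% of their change in bond order. As to the look of the transition state, the blind forecast that the transition state would be central does not hold: this is an early transition state.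

Now the orbitals, one partner at a time. Partner A offers the HOMO of partner A at -5.2 eV at B3LYP-D3(BJ)/def2-SVP and the LUMO of partner A at -1.3 eV at B3LYP-D3(BJ)/def2-SVP. Partner B offers the HOMO of partner B at -7.8 eV at B3LYP-D3(BJ)/def2-SVP and the LUMO of partner B at -0.6 eV at B3LYP-D3(BJ)/def2-SVP. Which pairing has the narrower gap? The gap from the HOMO of partner B to the LUMO of partner A at B3LYP-D3(BJ)/def2-SVP, 6.6 eV, is larger than the gap from the HOMO of partner A to the LUMO of partner B at B3LYP-D3(BJ)/def2-SVP, 4.6 eV.

One question is left: how high is the climb? I fix the terms for the energies. Unless the sentence names something else, read every energy as free energy (harmonic, 1 atm) at ωB97M-V/def2-TZVP on geometries from B3LYP-D3(BJ)/def2-SVP in the gas phase and every barrier as measured from the separated molecules. I take the overall step ahead of the climb. The whole step comes with a -38.7 kcal/mol reaction energy at ωB97M-V/def2-TZVP//B3LYP-D3(BJ)/def2-SVP in the gas phase, in free energy (harmonic, 1 atm), between the separate, relaxed molecules of the two sides. Now the climb itself. The calculation gives a barrier of 17.0 kcal/mol at ωB97M-V/def2-TZVP//B3LYP-D3(BJ)/def2-SVP in the gas phase, in free energy (harmonic, 1 atm), above the separated molecules. The blind forecast of 21.5 kcal/mol for the barrier in free energy (harmonic, 1 atm) above the separated molecules at ωB97M-V/def2-TZVP//B3LYP-D3(BJ)/def2-SVP in the gas phase lies 4.5 kcal/mol over the calculated value.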